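In `Fc1ccc([C:8]#[N+:6][CH2-:5])cc1.C[C@@H](Cl)[CH:4]=[O:3]>>C[C@@H](Cl)[C@@H:4]1[C:8](c2ccc(F)cc2)=[N:6][CH2:5][O:3]1`, two bonds have to be made, C8-C4 and C5-O3, and C4-O3 drops to a single bond. As drawn, from left to right, this step is a 1,3-dipolar cycloaddition of a nitrile ylide to a carbonyl group. The ylide `[CH2-:5][N+:6]#[C:8]c1ccc(F)cc1` is drawn with a triple bond joining C8 to N6, a formal positive charge on N6 and a formal negative charge on C5. C8 carries a para-fluorophenyl group, and C5 is a methylene carbon with two hydrogens. The aldehyde `C[C@@H](Cl)[CH:4]=[O:3]` has C4 as its carbonyl carbon and O3 as its carbonyl oxygen. C4 carries one hydrogen and a chloroethyl group, whose chlorine-bearing carbon is a stereocentre. No bond between two atoms of either molecule is broken outright in the drawing: the triple bond at C8 and N6 appears as a double bond in the product `C[C@@H](Cl)[C@H:4]1[O:3][CH2:5][N:6]=[C:8]1c1ccc(F)cc1`. That product is a single neutral molecule built on a five-membered ring. The ylide supplies three ring atoms, C8, N6 and C5, and the aldehyde supplies two, C4 and O3. The new bond C8-C4 joins the aryl-bearing end of the ylide to the carbonyl carbon, and the new bond C5-O3 joins its methylene end to the carbonyl oxygen. The formal charges on N6 and C5 are absent from the product, where the carbon-nitrogen double bond lies inside the ring with the para-fluorophenyl group on its carbon. O3 is an ether oxygen in the ring. C4 is a new stereocentre as drawn. Both reaction energies are differences between the separate, relaxed molecules of the two sides, product side less reactant side; geometries, harmonic frequencies and energies are all computed at B3LYP-D3(BJ)/def2-SVP in the gas phase; the class is one in which two molecules become one; each species counts as an ideal gas at 1 atm, 298.15 K. For this step the calculation gives a reaction energy of -57.6 kcal/mol in electronic energy and of -37.3 kcal/mol in free energy: its correction is +20.3 kcal/mol. The entropy term alone comes to +15.9 kcal/mol: the product is one molecule where two moved and turned freely, and that motion is now vibration; beside the entropy term stands +4.4 kcal/mol of zero-point energy and thermal enthalpy. Leaving the class aside and counting all 22,021 computed steps in which two molecules become one, none larger than 28 non-hydrogen atoms, the median of the corrections is +18.1 kcal/mol and four in five fall between +16.1 kcal/mol and +19.7 kcal/mol; without a class to go by, the estimate is the electronic reaction energy plus 18.1 kcal/mol, give or take 2.0 kcal/mol. That count is mostly of cycloadditions, though, and a whole class of any kind can lie outside its margin, often at about 15 kcal/mol. Narrowed to this class (51 counted steps) the median correction is +19.9 kcal/mol and four in five fall between +18.4 kcal/mol and +20.6 kcal/mol; this step lies inside that range. To estimate the reaction energy in free energy of a further step of this class, add 19.9 kcal/mol to its electronic reaction energy and allow 1.5 kcal/mol (how far that range reaches from its median); both margins are on the correction between the two kinds of energy, neither on the level's own error. On this step the coarser rule gives -39.5 kcal/mol against -37.3 kcal/mol computed: 2.2 kcal/mol apart, outside the coarser rule's margin of 2.0 kcal/mol. By the class's median, -57.6 kcal/mol plus 19.9 kcal/mol, the estimate for this step is -37.7 kcal/mol: a gap of 0.4 kcal/mol to the computed -37.3 kcal/mol, inside the class's margin of 1.5 kcal/mol; the nearer estimate is the class's.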